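Which bonds have to be made, and which broken? The reaction as drawn settles that: `FC(F)(F)c1ccc(-[c:6]2[n:10][n:11][cH:1][n:9][n:2]2)cc1.CO[C:8]#[CH:5]>>CO[C:8]1=[CH:5][C@@H:1]2[N:11]=[N:10][C@@:6]1(c1ccc(C(F)(F)F)cc1)[N:2]=[N:9]2`. C6-C8 and C1-C5 form, and no pair of atoms bonded on the left comes apart on the right. C6, which carries the aryl ring with the trifluoromethyl group, and C1, which carries a hydrogen, stand opposite each other in the six-membered ring. C8 carries the methoxy group and C5 a hydrogen. The triple bond C8-C5 is drawn double on the right, N2-N9 and N10-N11 are drawn double as well, and C6 and C1 are then joined by three bridges. As drawn, from left to right, this step is a Diels-Alder reaction of an azine with an alkyne.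

What has to be known before any barrier is taken at its word? To begin with, where the structures come from: the saddle point and the minima on both sides were optimised at B3LYP-D3(BJ)/def2-SVP in the gas phase, and every other level here is a single point on those structures. For the energies that come next, what follows is electronic energy at B3LYP-D3(BJ)/def2-SVP in the gas phase, with each barrier counted from the separated molecules, wherever nothing else is named. How high is the barrier at the geometry's own level? How far does the number differ at each of the four other levels?

Take the basis set on its own to start with. What does the next level do to the barrier? In the calculation, with B3LYP-D3(BJ)/def2-SVP as the reference, B3LYP-D3(BJ)/6-31G(d)//B3LYP-D3(BJ)/def2-SVP gives a barrier, counted from the separated molecules, that is 2.0 kcal/mol lower, in electronic energy in the gas phase. And the level after it? As computed, with B3LYP-D3(BJ)/def2-SVP as the reference, B3LYP-D3(BJ)/def2-TZVP//B3LYP-D3(BJ)/def2-SVP gives a barrier, counted from the separated molecules, that is 3.0 kcal/mol higher, in electronic energy in the gas phase. What happens at a level with another name for its functional? Here the calculation has it that with B3LYP-D3(BJ)/def2-SVP as the reference, M06-2X/def2-TZVP//B3LYP-D3(BJ)/def2-SVP gives a barrier, counted from the separated molecules, that is 6.5 kcal/mol higher, in electronic energy in the gas phase. One level remains to ask about. For that one, with B3LYP-D3(BJ)/def2-SVP as the reference, ωB97M-V/def2-TZVP//B3LYP-D3(BJ)/def2-SVP gives a barrier, counted from the separated molecules, that is 6.2 kcal/mol higher, in electronic energy in the gas phase.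

Now the heights themselves, in that order of levels: in the calculation, keeping the structures of the saddle point and of the minima on both sides as B3LYP-D3(BJ)/def2-SVP gave them, the barrier in electronic energy above the separated molecules in the gas phase is 9.8 kcal/mol at B3LYP-D3(BJ)/def2-SVP, 7.8 kcal/mol at B3LYP-D3(BJ)/6-31G(d), 12.8 kcal/mol at B3LYP-D3(BJ)/def2-TZVP, 16.3 kcal/mol at M06-2X/def2-TZVP and 16.0 kcal/mol at ωB97M-V/def2-TZVP.

What of the two ends of the step, taken as relaxed molecules? The calculation places them at a -44.1 kcal/mol reaction energy in electronic energy between the separate, relaxed molecules of the two sides at B3LYP-D3(BJ)/def2-SVP in the gas phase. Next comes a -47.1 kcal/mol reaction energy in electronic energy between the separate, relaxed molecules of the two sides at B3LYP-D3(BJ)/6-31G(d)//B3LYP-D3(BJ)/def2-SVP in the gas phase. Then there is a -39.8 kcal/mol reaction energy in electronic energy between the separate, relaxed molecules of the two sides at B3LYP-D3(BJ)/def2-TZVP//B3LYP-D3(BJ)/def2-SVP in the gas phase. The fourth entry is a -41.9 kcal/mol reaction energy in electronic energy between the separate, relaxed molecules of the two sides at M06-2X/def2-TZVP//B3LYP-D3(BJ)/def2-SVP in the gas phase. The fifth is a -46.3 kcal/mol reaction energy in electronic energy between the separate, relaxed molecules of the two sides at ωB97M-V/def2-TZVP//B3LYP-D3(BJ)/def2-SVP in the gas phase.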